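In `COC(=O)[c:6]1[cH:4][cH:8]o[cH:3]1` a five-membered ring holds one oxygen, flanked by C3 and C8. C6, next to C3, bears the methyl ester group; C4 lies between C6 and C8. The partner `C[N:2]=[O:1]` has a methyl group on N2, which is doubly bonded to O1.

Which bonds must change? C3-N2 forms and C8-O1 forms, as the product `COC(=O)[C:6]1=[CH:4][C@@H:8]2O[C@H:3]1[N:2](C)[O:1]2` shows. C6-C4 rises to a double bond and N2-O1 drops to a single bond. The ring oxygen ends up as a bridge of one atom, and the ester group remains on a doubly bonded carbon. At the transition state the reacting atoms form a ring of six, in the endo shape.

How high would one put the barrier from the structures alone? The forecaster reasoned that the ester group should make the ring a poorer donor. It reasoned that the nitroso partner should be a very reactive electrophile, and that the ring would have to give up its cyclic delocalisation. The barrier was expected to lie somewhat above that of an open-chain diene with the same partner.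

And the reaction energy? The forecaster argued that two pi bonds, one of them weak, would be traded for two sigma bonds to carbon. It thought that the lost delocalisation and the bicyclic frame would take back part of the gain.

For the energies a convention is needed: the level is ωB97M-V/def2-TZVP//B3LYP-D3(BJ)/def2-SVP in the gas phase and the energies are given in electronic energy, unless something else is named; a barrier is counted from the separated molecules. The saddle point then stands as an 18.0 kcal/mol barrier in electronic energy above the separated molecules at ωB97M-V/def2-TZVP//B3LYP-D3(BJ)/def2-SVP in the gas phase. On the height of the climb: the blind forecast of 15.0 kcal/mol for the barrier in electronic energy above the separated molecules at ωB97M-V/def2-TZVP//B3LYP-D3(BJ)/def2-SVP in the gas phase lies 3.0 kcal/mol under the calculated value. The two sides are separated by a -6.3 kcal/mol reaction energy in electronic energy between the separate, relaxed molecules of the two sides at ωB97M-V/def2-TZVP//B3LYP-D3(BJ)/def2-SVP in the gas phase. The blind forecast of -10.0 kcal/mol for the reaction energy in electronic energy between the separate, relaxed molecules of the two sides at ωB97M-V/def2-TZVP//B3LYP-D3(BJ)/def2-SVP in the gas phase lies 3.7 kcal/mol under the calculated value.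

What does the kind of energy do to the barrier? Zero-point energy is the vibrational energy that a molecule keeps even in its lowest vibrational state. With it the calculation gives a 20.6 kcal/mol barrier in electronic energy with zero-point energy above the separated molecules at ωB97M-V/def2-TZVP//B3LYP-D3(BJ)/def2-SVP in the gas phase. Next comes a 19.3 kcal/mol barrier in enthalpy above the separated molecules at ωB97M-V/def2-TZVP//B3LYP-D3(BJ)/def2-SVP in the gas phase. The step to free energy leads to a 34.2 kcal/mol barrier in free energy (harmonic, 1 atm) above the separated molecules at ωB97M-V/def2-TZVP//B3LYP-D3(BJ)/def2-SVP in the gas phase. With the other treatment of the low modes the same saddle point has a 34.3 kcal/mol barrier in free energy (low modes after Grimme, 1 atm) above the separated molecules at ωB97M-V/def2-TZVP//B3LYP-D3(BJ)/def2-SVP in the gas phase. Changing the standard state as well leaves a 32.4 kcal/mol barrier in free energy (low modes after Grimme, 1 M) above the separated molecules at ωB97M-V/def2-TZVP//B3LYP-D3(BJ)/def2-SVP in the gas phase.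

From where is the barrier counted? The two partners can form a complex, and from there the computed value is a 21.8 kcal/mol barrier in electronic energy above the complex of the two partners at ωB97M-V/def2-TZVP//B3LYP-D3(BJ)/def2-SVP in the gas phase.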